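Let us put the step on the board: `C[N+:1](=[CH2:7])[N-:8]C(=O)C(F)(F)F.CS(=O)(=O)/[CH:6]=[CH:2]/C>>CS(=O)(=O)[C@H:6]1[N:8](C(=O)C(F)(F)F)[N:1](C)[CH2:7][C@@H:2]1C`. Two bonds have to be made, C7-C2 and N8-C6, and we read two further changes off the drawing: C7-N1 drops to a single bond, and C2-C6 drops to a single bond. As drawn, from left to right, this step is a 1,3-dipolar cycloaddition of an azomethine imine to an alkene.

On the left, N1 carries a methyl group and C7 is a methylene end, while N8 bears the trifluoroacetyl group. On the alkene, C6 carries the methylsulfonyl group and C2 a methyl group. On the right, C6, N8, N1, C7 and C2 make up a five-membered ring.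

We have a saddle point of endo shape for this step, optimised at B3LYP-D3(BJ)/def2-SVP in the gas phase, along with the minima on both sides. Every other level on our board is a single point on those geometries. What does a change of level do to the barrier of this one saddle point? And what number stands at each level?

Unless something else is named, an energy here is an electronic energy at B3LYP-D3(BJ)/def2-SVP in the gas phase, and a barrier is counted from the separated molecules. Let us go through the calculation level by level, the shifts ahead of the barriers. We start with the level that keeps the basis set. From B3LYP-D3(BJ)/def2-SVP to B3LYP/def2-SVP//B3LYP-D3(BJ)/def2-SVP the barrier, counted from the separated molecules, rises by 13.4 kcal/mol; both barriers are in electronic energy in the gas phase. Now comes the level that keeps the functional and changes the basis set. From B3LYP-D3(BJ)/def2-SVP to B3LYP-D3(BJ)/6-31G(d)//B3LYP-D3(BJ)/def2-SVP the barrier, counted from the separated molecules, rises by 1.3 kcal/mol; both barriers are in electronic energy in the gas phase. Then we take the two levels that change both, one functional after the other. From B3LYP-D3(BJ)/def2-SVP to PBE0-D3(BJ)/def2-TZVP//B3LYP-D3(BJ)/def2-SVP the barrier, counted from the separated molecules, rises by 7.0 kcal/mol; both barriers are in electronic energy in the gas phase. From B3LYP-D3(BJ)/def2-SVP to ωB97M-V/def2-TZVP//B3LYP-D3(BJ)/def2-SVP the barrier, counted from the separated molecules, rises by 9.2 kcal/mol; both barriers are in electronic energy in the gas phase.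

With the shifts on the board, we write down the barriers themselves, in the same order of levels. On the geometries optimised at B3LYP-D3(BJ)/def2-SVP, the saddle point's and those of the minima on both sides, the barrier in electronic energy above the separated molecules in the gas phase comes to 2.1 kcal/mol at B3LYP-D3(BJ)/def2-SVP, 15.5 kcal/mol at B3LYP/def2-SVP, 3.4 kcal/mol at B3LYP-D3(BJ)/6-31G(d), 9.1 kcal/mol at PBE0-D3(BJ)/def2-TZVP and 11.3 kcal/mol at ωB97M-V/def2-TZVP.

That leaves the two ends of the path: how much energy lies between the two sides of the drawing? Keeping our order of levels, we begin with a reaction energy in electronic energy between the separate, relaxed molecules of the two sides at B3LYP-D3(BJ)/def2-SVP in the gas phase that comes to -52.4 kcal/mol. Beside it we write a reaction energy in electronic energy between the separate, relaxed molecules of the two sides at B3LYP/def2-SVP//B3LYP-D3(BJ)/def2-SVP in the gas phase that comes to -40.1 kcal/mol and a reaction energy in electronic energy between the separate, relaxed molecules of the two sides at B3LYP-D3(BJ)/6-31G(d)//B3LYP-D3(BJ)/def2-SVP in the gas phase that comes to -49.9 kcal/mol. The remaining two levels give a reaction energy in electronic energy between the separate, relaxed molecules of the two sides at PBE0-D3(BJ)/def2-TZVP//B3LYP-D3(BJ)/def2-SVP in the gas phase that comes to -49.1 kcal/mol and a reaction energy in electronic energy between the separate, relaxed molecules of the two sides at ωB97M-V/def2-TZVP//B3LYP-D3(BJ)/def2-SVP in the gas phase that comes to -49.4 kcal/mol.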